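Read as drawn, both reactions join a butadiene to the imine `C/[N:8]=[CH:6]/C1CC1`, whose C6 carries a cyclopropyl group and whose N8 carries a methyl group. The trifluoromethyl member runs `FC(F)(F)[C:2]([CH:7]=[CH2:1])=[CH2:4].C/[N:8]=[CH:6]/C1CC1>>C[N:8]1[CH2:1][CH:7]=[C:2](C(F)(F)F)[CH2:4][C@H:6]1C1CC1`, and the bromo member runs `Br[C:2]([CH:7]=[CH2:1])=[CH2:4].C/[N:8]=[CH:6]/C1CC1>>C[N:8]1[CH2:1][CH:7]=[C:2](Br)[CH2:4][C@H:6]1C1CC1`. The two dienes, `[CH2:1]=[CH:7][C:2](=[CH2:4])C(F)(F)F` and `[CH2:1]=[CH:7][C:2](=[CH2:4])Br`, differ in the group on C2 and in nothing else. Two bonds form, C4-C6 and C1-N8, and they close a ring of six atoms: N8, C1, C7, C2, C4 and C6. C2-C7 rises to a double bond, and C4-C2, C7-C1 and C6-N8 each drop to a single bond. The varied group therefore stands on an atom that belongs to neither forming bond. C2 is, however, bonded directly to C4, the atom that meets the cyclopropyl-bearing C6. C1 lies at the other end of the diene, with C7 between it and C2.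

From the structures one would expect the diene to give up density into the carbon-nitrogen antibond of the imine. Positive character should then gather on the inner diene carbons along the path. The forecaster reasoned that bromine would donate from its lone pairs into this developing system and would leave the occupied pi level of the diene reasonably high. It expected the trifluoromethyl group to pull density out of the diene by induction, to depress that pi level and to destabilize positive character on C2. The forecaster judged that the trifluoromethyl group would also be more demanding than a single bromine atom beside the forming C4-C6 bond. The forecaster concluded that the bromo diene would have the lower barrier, and it guessed at the size of the gap.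

The setting, unless another is named: electronic energy, ωB97M-V/def2-TZVP//B3LYP-D3(BJ)/def2-SVP, the gas phase, with a barrier measured from the separated molecules. The members are compared by their endo transition states, and the exo ones are left out. The blind forecast that the bromo member would have the lower barrier does not hold: the barrier in electronic energy above the separated molecules at ωB97M-V/def2-TZVP//B3LYP-D3(BJ)/def2-SVP in the gas phase for the trifluoromethyl member, 24.1 kcal/mol, is lower than that for the bromo member, 25.4 kcal/mol. Set side by side, the barrier in electronic energy above the separated molecules at ωB97M-V/def2-TZVP//B3LYP-D3(BJ)/def2-SVP in the gas phase of the trifluoromethyl member lies 1.3 kcal/mol below that of the bromo member. On the size of that gap: the blind forecast of 2.5 kcal/mol for the gap by which the bromo member would lie below the other, both barriers taken in electronic energy above the separated molecules at ωB97M-V/def2-TZVP//B3LYP-D3(BJ)/def2-SVP in the gas phase, came out 3.8 kcal/mol too large.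

The remaining questions concern the two transition states. The varied group stands on C2, next to C4. The bond to ask about next is C4-C6. C4-C6 at the transition state of the trifluoromethyl member, 2.41 Å, is longer than that bond at the transition state of the bromo member, 2.37 Å. C1-N8 is the forming bond at the other end of the diene. C1-N8 at the transition state of the bromo member, 1.92 Å, is longer than that bond at the transition state of the trifluoromethyl member, 1.88 Å. The charges are IAO charges and the bond orders are of Wiberg's kind, in the IAO basis, at B3LYP-D3(BJ)/def2-SVP. Taken bond against bond, at the transition state of the trifluoromethyl member, C4-C6 is less advanced than C1-N8. For the position along the path, the transition state is central in both members. Turning to the reacting atoms, the two members are about the same in the charge on C4, the charge on C1, the charge on C6 and the charge on N8, all at the transition state. At the end of the step, the reaction energy in electronic energy between the separate, relaxed molecules of the two sides at ωB97M-V/def2-TZVP//B3LYP-D3(BJ)/def2-SVP in the gas phase for the trifluoromethyl member, -36.2 kcal/mol, is lower than that for the bromo member, -34.5 kcal/mol. One further pair of barriers closes the account: the barrier in electronic energy above the separated molecules at B3LYP-D3(BJ)/def2-SVP in the gas phase for the bromo member, 19.4 kcal/mol, is higher than that for the trifluoromethyl member, 17.6 kcal/mol.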